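In `Cl/[CH:6]=[CH:3]\[CH:4]=[CH2:5].N#C[C:1]#[C:7]C#N>>N#C[C:1]1=[C:7](C#N)[C@@H:6](Cl)[CH:3]=[CH:4][CH2:5]1`, a chlorine atom and a hydrogen sit on C6, two hydrogens sit on C5, and one cyano group sits on each of C1 and C7. As drawn, from left to right, this step is a Diels-Alder reaction with an alkyne as the dienophile.

The diene `[CH2:5]=[CH:4]/[CH:3]=[CH:6]\Cl` is a chlorobutadiene, a chain of four carbons running C6, C3, C4, C5. C6 and C3 share one double bond, C4 and C5 share the other, and a single bond joins C3 to C4. Across the C3-C6 double bond, the chlorine atom and C4 stand cis as drawn. C3 and C4 each carry one hydrogen, and C5 is a methylene end with no substituent. The dienophile `N#C[C:1]#[C:7]C#N` is dicyanoacetylene: C1 and C7 are joined by a triple bond, neither carries a hydrogen, and each bears one cyano group. The two alkyne carbons therefore carry identical groups, while the two ends of the diene differ, one bearing chlorine and the other being the methylene end.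

Two bonds form. C5-C1 joins the methylene end to one alkyne carbon, and C6-C7 joins the chlorine-bearing end to the other. Within the diene chain, C3-C4 rises to a double bond, C5-C4 drops to a single bond, and C3-C6 drops to a single bond. In the dienophile, C1-C7 drops from a triple to a double bond. No bond breaks as drawn, and both cyano groups stay intact on their carbons.

The product `N#C[C:1]1=[C:7](C#N)[C@@H:6](Cl)[CH:3]=[CH:4][CH2:5]1` holds a new ring of six carbon atoms. In it, C6 is a stereocentre bearing chlorine and hydrogen, C5 is a ring methylene, and C1 and C7 each bear a cyano group on a ring double bond.

In this class two molecules meet at the saddle point; level, geometries and harmonic frequencies: B3LYP-D3(BJ)/def2-SVP, gas phase; both barriers count from the separated molecules. Zero-point energy is what a molecule's vibrations keep at absolute zero; a barrier takes in its change from starting point to saddle point. The barrier goes from 17.2 kcal/mol in electronic energy to 18.1 kcal/mol with zero-point energy: by +0.9 kcal/mol. In the 78 reactions counted for this class the median correction is +1.0 kcal/mol, four in five from +0.6 kcal/mol to +1.2 kcal/mol. A margin of 0.4 kcal/mol around the electronic barrier plus 1.0 kcal/mol took in at least four in five of these reactions: keep it for a further reaction. Here: 17.2 kcal/mol plus 1.0 kcal/mol makes 18.2 kcal/mol, against 18.1 kcal/mol computed: 0.1 kcal/mol apart, inside the margin.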